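`N/C=[CH:9]\[C:3]([OH:6])=[CH2:2]`

One bond has to be made and one broken: C9-C2 forms and C3-C9 breaks. In the reactant `N/C=[CH:9]\[C:3]([OH:6])=[CH2:2]`, C3 carries the hydroxyl oxygen O6, a terminal methylene carbon C2 joined to it by a double bond, and C9, the nearer carbon of the aminovinyl group. In the product `[H]/[O+:6]=[C-:3]\[CH2:2]/[CH:9]=C\N`, C9 is attached to C2, which now stands between C9 and C3. The aminovinyl group has thus moved from C3 to its neighbour C2. C3-C2 drops to a single bond, C3-O6 rises to a double bond, and C3 is left with two bonded partners, drawn with a negative formal charge next to a positive one on O6. At the saddle point C2, C3 and C9 form a three-membered ring, and C3-O6, which also changes, lies outside that ring. The whole step reads `N/C=[CH:9]\[C:3]([OH:6])=[CH2:2]>>[H]/[O+:6]=[C-:3]\[CH2:2]/[CH:9]=C\N`. The saddle point and the minima on both sides of it were optimised at B3LYP-D3(BJ)/def2-SVP, and every other level enters as a single point on those structures. How high is the barrier of such a shift, what does the product with its two-coordinate carbon cost, and how far does each answer depend on the level that is asked? On the convention, barriers are counted from the minimum at the reactant end of the path; unless something else is named they are given in electronic energy, in the gas phase, at B3LYP-D3(BJ)/def2-SVP. For the migration the geometry's own level gives a barrier of 69.3 kcal/mol in electronic energy above the minimum at the reactant end of the path at B3LYP-D3(BJ)/def2-SVP in the gas phase. The product end of the path lies at a reaction energy of 51.2 kcal/mol in electronic energy between the minima at the two ends of the path at B3LYP-D3(BJ)/def2-SVP in the gas phase. With the dispersion term left out, the result is a barrier of 69.0 kcal/mol in electronic energy above the minimum at the reactant end of the path at B3LYP/def2-SVP//B3LYP-D3(BJ)/def2-SVP in the gas phase, along with a reaction energy of 51.1 kcal/mol in electronic energy between the minima at the two ends of the path at B3LYP/def2-SVP//B3LYP-D3(BJ)/def2-SVP in the gas phase. As for the part played by that term, at B3LYP-D3(BJ)/def2-SVP, in electronic energy, the D3(BJ) dispersion term moves the barrier, counted from the minimum at the reactant end of the path, by 0.3 kcal/mol, which counts as about the same. The remaining level yields a barrier of 68.9 kcal/mol in electronic energy above the minimum at the reactant end of the path at M06-2X/def2-TZVP//B3LYP-D3(BJ)/def2-SVP in the gas phase. Its value for the step as a whole is a reaction energy of 50.5 kcal/mol in electronic energy between the minima at the two ends of the path at M06-2X/def2-TZVP//B3LYP-D3(BJ)/def2-SVP in the gas phase. For the barrier, set against B3LYP-D3(BJ)/def2-SVP, M06-2X/def2-TZVP//B3LYP-D3(BJ)/def2-SVP moves the barrier, counted from the minimum at the reactant end of the path, by 0.4 kcal/mol, which counts as about the same, both in electronic energy in the gas phase.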